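`C=CC[N+:7](=[CH2:5])[O-:9].COC[C:6]#[CH:8]>>C=CC[N:7]1[CH2:5][C:6](COC)=[CH:8][O:9]1`

`C=CC[N+:7](=[CH2:5])[O-:9].C[C:6]#[CH:8]>>C=CC[N:7]1[CH2:5][C:6](C)=[CH:8][O:9]1`

As drawn, from left to right, either reaction is a 1,3-dipolar cycloaddition of a nitrone to an alkyne.

The single change between the two structures lies on C6 of the alkyne, an atom that gains a bond in the reaction: the methoxymethyl member carries a methoxymethyl group there, the methyl member a methyl group. The alkyne is terminal in both members, with a hydrogen on C8. The nitrone is one and the same molecule in both. Its N7 bears an allyl group, a double bond to the methylene carbon C5 and a single bond to O9, with a formal positive charge on N7 and a formal negative charge on O9. In each reaction two bonds form, C5-C6 and O9-C8, and no bond breaks as drawn. C5-N7 drops to a single bond, and C6-C8 drops from a triple to a double bond. The carbon-carbon double bond of the allyl group stands outside the reacting atoms and is drawn alike on both sides. Each product is a neutral five-membered ring of N7, C5, C6, C8 and O9, with the allyl group on N7 and the methoxymethyl or methyl group on C6.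

One set of geometries, from the gas phase, serves both media; all barriers here are electronic energies from one level, B3LYP-D3(BJ)/def2-SVP; which barrier is the lower is said only for gaps over 1.0 kcal/mol; the zero of both barriers is the separated molecules. In the gas phase, the methoxymethyl member has a barrier of 5.4 kcal/mol and the methyl member one of 10.3 kcal/mol; the methoxymethyl member's is the lower by 4.9 kcal/mol. The methoxymethyl member comes to a barrier of 7.4 kcal/mol in a conductor-like polarizable continuum model of toluene, the methyl member to one of 12.2 kcal/mol: the two lie 4.8 kcal/mol apart, and the methoxymethyl member has the lower barrier. The barriers move by +2.0 kcal/mol for the methoxymethyl member and by +1.9 kcal/mol for the methyl member between the gas phase and the conductor-like model of toluene; the methyl member's barrier less the methoxymethyl member's makes a gap of +4.9 kcal/mol before the change and of +4.8 kcal/mol after, a move of 0.1 kcal/mol. Across 334 counted pairs of 339 reactions in this class, by size, the median move is 2.2 kcal/mol for a barrier and 0.2 kcal/mol for a gap, and eight gaps of ten move by 0.5 kcal/mol or less; among the 224 pairs with a called gap in the gas phase the order is the same in the conductor-like model of toluene for 210, the other way round for none and too close to call for 14; this pair is one of those counted. Where a further pair of the class comes in, the gap in the gas phase stands for the gap in the conductor-like model of toluene, give or take 0.5 kcal/mol in eight cases of ten; the barriers themselves move at least twice as far: 2.2 kcal/mol in the median against 0.2 kcal/mol; these numbers are on the change of medium alone, not on how true the continuum model is. Worked on this pair: a move of 0.1 kcal/mol, within the allowance of 0.5 kcal/mol; the pair's order holds: the methoxymethyl member has the lower barrier in the gas phase and in the conductor-like model of toluene.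

How often such an estimate holds was counted on some computed cases of the class; for further cases it may hold less often.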